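`[CH:9]#[CH:2].Cl[B:4](c1ccccc1)[Cl:5]`

C9-B4 and C2-Cl5 have to form and B4-Cl5 has to break in `[CH:9]#[CH:2].Cl[B:4](c1ccccc1)[Cl:5]>>Cl[B:4](c1ccccc1)/[CH:9]=[CH:2]\[Cl:5]`. Boron keeps its phenyl ring and its other chlorine, and each acetylene carbon keeps its hydrogen. As drawn, from left to right, this step is a haloboration of an alkyne, boron and the halogen adding to one side over four centres. How high is the saddle point of this step? Which number do I write down when one saddle point can be quoted several ways, and from which starting point do I count it?

The level is ωB97M-V/def2-TZVP//B3LYP-D3(BJ)/def2-SVP in the gas phase and the energies are given in electronic energy, unless something else is named; a barrier is counted from the separated molecules. On that footing the calculation gives a 22.5 kcal/mol barrier in electronic energy above the separated molecules at ωB97M-V/def2-TZVP//B3LYP-D3(BJ)/def2-SVP in the gas phase. The first correction is zero-point energy, which leaves us with a 23.1 kcal/mol barrier in electronic energy with zero-point energy above the separated molecules at ωB97M-V/def2-TZVP//B3LYP-D3(BJ)/def2-SVP in the gas phase. Enthalpy comes next, with a 22.3 kcal/mol barrier in enthalpy above the separated molecules at ωB97M-V/def2-TZVP//B3LYP-D3(BJ)/def2-SVP in the gas phase. Then comes free energy, where the harmonic treatment shows a 32.6 kcal/mol barrier in free energy (harmonic, 1 atm) above the separated molecules at ωB97M-V/def2-TZVP//B3LYP-D3(BJ)/def2-SVP in the gas phase. The treatment of low modes after Grimme gives each vibration an entropy between that of a harmonic oscillator and that of a free rotor, the softer the vibration, the closer to the rotor, while zero-point energy and enthalpy stay harmonic. That treatment yields a 33.0 kcal/mol barrier in free energy (low modes after Grimme, 1 atm) above the separated molecules at ωB97M-V/def2-TZVP//B3LYP-D3(BJ)/def2-SVP in the gas phase. The standard state is the last switch. For the harmonic treatment it gives a 30.7 kcal/mol barrier in free energy (harmonic, 1 M) above the separated molecules at ωB97M-V/def2-TZVP//B3LYP-D3(BJ)/def2-SVP in the gas phase. For the low modes it gives a 31.1 kcal/mol barrier in free energy (low modes after Grimme, 1 M) above the separated molecules at ωB97M-V/def2-TZVP//B3LYP-D3(BJ)/def2-SVP in the gas phase.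

Every one of these counts from the separated molecules. The two partners can also sit together first, and the minimum at that end of the path is their complex. Counting from that complex, the calculation has a 25.6 kcal/mol barrier in electronic energy above the complex of the two partners at ωB97M-V/def2-TZVP//B3LYP-D3(BJ)/def2-SVP in the gas phase. The same zero with the low modes after Grimme puts the step at a 27.5 kcal/mol barrier in free energy (low modes after Grimme, 1 atm) above the complex of the two partners at ωB97M-V/def2-TZVP//B3LYP-D3(BJ)/def2-SVP in the gas phase. Counted from the complex of the two partners the barrier in electronic energy at B3LYP-D3(BJ)/def2-SVP in the gas phase is 4.1 kcal/mol higher than counted from the separated molecules. Keep basis-set superposition in mind: with a double-zeta basis, partners that sit close use each other's basis functions, so the complex and the saddle point both come out a few kcal/mol too low relative to the separated molecules.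

Where does the step lead from there? The path ends with a -13.1 kcal/mol reaction energy in electronic energy between the minima at the two ends of the path at ωB97M-V/def2-TZVP//B3LYP-D3(BJ)/def2-SVP in the gas phase. The step shows a -15.9 kcal/mol reaction energy in electronic energy between the minima at the two ends of the path at B3LYP-D3(BJ)/def2-SVP in the gas phase.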